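Two bonds are at stake in `CCOC(=O)[C:3](=[CH2:8])[CH2:7][S@:4](C)=[O:9]>>CCOC(=O)[C:3]([CH2:8][O:9][S:4]C)=[CH2:7]`: C8-O9 has to be made and C7-S4 has to be broken. As drawn, from left to right, this step is a [2,3]-sigmatropic rearrangement of an allylic sulfoxide or selenoxide (the Mislow-Evans type).

The reacting part of the starting molecule is a chain of three carbons, a sulfur and an oxygen. C3 stands in the middle of the three carbons and carries an ethyl ester group through its carbonyl carbon. On one side of C3 lies C8, a terminal methylene joined to C3 by a double bond. On the other side lies C7, a methylene joined to C3 by a single bond and to the sulfur S4. S4 carries a methyl group and the oxygen O9, drawn with a double bond, and the drawing gives this sulfur a defined configuration. The ester group stays on C3 and the methyl group stays on S4; neither has a bond on the list of changes. The atoms that do take part are C8, C3, C7, S4 and O9, and at the saddle point these reacting atoms form a ring of five atoms.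

In the same step, C3-C7 rises to a double bond, C8-C3 drops to a single bond, and S4-O9 drops to a single bond.

The product `[CH2:7]=[C:3]([CH2:8][O:9][S:4]C)C(=O)OCC` has C7 as its terminal methylene, doubly bonded to C3, which still bears the ester group. C8 is now a methylene carrying O9, and O9 links it to S4, whose other substituent is the methyl group. This is a sulfenate ester, drawn with no stereo mark at sulfur.

Geometries from B3LYP-D3(BJ)/def2-SVP; on them electronic energies in the gas phase, barriers from the reactant at its lowest located minimum. This step's barrier is 12.8 kcal/mol at B3LYP/def2-SVP and 12.5 kcal/mol at B3LYP-D3(BJ)/def2-SVP: it moves by -0.3 kcal/mol. The class's own record, 114 steps computed alike: a median move of -0.8 kcal/mol, eight of ten from -1.5 kcal/mol to +0.1 kcal/mol: this step lies inside that span. A next step of this class computed alike: its barrier at B3LYP/def2-SVP plus the class's median, give or take 0.9 kcal/mol, is what to expect at B3LYP-D3(BJ)/def2-SVP: it held in eight of ten or more of these steps. For this step the sum is 12.0 kcal/mol and the barrier at B3LYP-D3(BJ)/def2-SVP 12.5 kcal/mol: 0.5 kcal/mol apart, within the allowance; with nothing added the two barriers lie 0.3 kcal/mol apart; this step is itself among the 114 steps counted. A basis as small as def2-SVP describes oxidised sulfur poorly. This step's barrier is better taken from ωB97M-V/def2-TZVP, which on the same geometries gives 23.7 kcal/mol.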